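`C[C@@H](O)[CH2:3][C:1]#[N:6]`

C3-N6 is the bond to make and C3-C1 the bond to break in `C[C@@H](O)[CH2:3][C:1]#[N:6]>>C[C@@H](O)[CH2:3][N+:6]#[C-:1]`. A carbon-nitrogen bond forms and a carbon-carbon bond breaks: this step and the other members of its class, steps that start from one molecule, taken from two public data sets and computed anew, share this pattern of bonds. The sorting looks at the changing bonds and at which of them share an atom, at nothing beyond in the molecule; the members hold up to 10 non-hydrogen atoms. The reactant is a small nitrile that also carries a secondary alcohol: six non-hydrogen atoms and no ring. Read along the chain, a methyl group sits on a stereocentre that bears the hydroxyl group and one hydrogen, and that carbon is joined to the methylene carbon C3. C3 bears two hydrogens and the cyano group, attached through C1. C1 has two neighbours, C3 on one side and N6 on the other, and is joined to N6 by a triple bond. N6 is the end of the chain and has C1 as its sole neighbour. The two changing bonds share C3, the atom that exchanges one partner for the other. In the product C3-N6 forms. C3-C1 is lost, and the molecule is an isocyanide. N6 now bears C3 and a triple bond to C1 and carries a formal positive charge, while C1 is the terminal atom, bonded to N6 alone and carrying a formal negative charge. The two barriers are taken from the minimum at the reactant end of the path; one level serves throughout, B3LYP-D3(BJ)/def2-SVP in the gas phase, for geometries and harmonic frequencies too; in this class one molecule passes through the saddle point. The energy that vibrations keep at absolute zero, the zero-point energy, differs between starting point and saddle point: that difference is added to the electronic barrier. For this step the calculation gives 63.8 kcal/mol in electronic energy and 61.9 kcal/mol with zero-point energy: its correction is -1.9 kcal/mol. 250 of this class's steps give a median correction of -2.1 kcal/mol; their middle four fifths span -3.1 kcal/mol to -1.7 kcal/mol; the step told here lies inside that range. An estimate for a further step of the class: its electronic barrier with 2.1 kcal/mol taken off, give or take 1.0 kcal/mol; at least four counted steps in five bear that out. Here: 63.8 kcal/mol less 2.1 kcal/mol leaves 61.7 kcal/mol, against 61.9 kcal/mol computed: 0.2 kcal/mol apart, inside the margin.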